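How does this nitrile sulfide get onto the ring double bond, and how high is the climb?

Let us start with what the drawing itself tells us, and read it slowly, one partner at a time. Here is the reaction with its labelled atoms: `FC(F)[C:2]#[N+:7][S-:8].CO[C:9]1=[CH:5]CCCC1=O>>CO[C@@:9]12C(=O)CCC[C@@H:5]1[S:8][N:7]=[C:2]2C(F)F`. The labels are what you should track from here on.

One partner is `FC(F)[C:2]#[N+:7][S-:8]`. Its carbon C2 carries the difluoromethyl group and is joined by a triple bond to N7, and N7 is joined in turn to S8. N7 bears a formal plus charge and S8 a formal minus charge.

The other partner, `CO[C:9]1=[CH:5]CCCC1=O`, is a six-membered ring with a ketone carbon in it. Its double bond joins C9 and C5. C9 bears the methoxy group and stands next to the ketone carbon. C5 bears one hydrogen and stands next to a ring methylene.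

Now read the right-hand side of the arrow. The product as drawn has a new five-membered ring beside the old six-membered ring. Going round the new ring from C9 you pass C5, S8, N7 and C2, and C2 closes back onto C9. So C2-C9 forms and S8-C5 forms. C2-N7 drops to a double bond, and C9-C5 drops to a single bond. The ketone carbon, the three ring methylene groups, the methoxy group and the two fluorines keep the bonds they had. C9 and C5 are drawn as stereocentres on the right-hand side.

The step drawn here, read from left to right, is a 1,3-dipolar cycloaddition of a nitrile sulfide to an alkene.

That reading leaves three things open. In how many stages does the path run? Where along it does the transition state lie? And how high does it stand?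

On the number of stages, the path runs in one stage.

For the place of the transition state we need a measure of each bond, and here it is: by bond order is meant the Wiberg bond order in the IAO basis. The transition state lies at 41% of the stretch of the path in which the bonds change. Judged by how far the bond changes have come, the transition state is early.

Now to the height. What follows is electronic energy at B3LYP-D3(BJ)/def2-SVP in the gas phase wherever nothing else is named, with each barrier counted from the complex of the two partners. The calculation finds a barrier in electronic energy above the complex of the two partners at B3LYP-D3(BJ)/def2-SVP in the gas phase that comes to 14.4 kcal/mol. Beside it stands a barrier in electronic energy above the complex of the two partners at ωB97M-V/def2-TZVP//B3LYP-D3(BJ)/def2-SVP in the gas phase that comes to 17.0 kcal/mol.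

Let us go on over the saddle point and walk the path towards the product side. The pairs to look at are C2 with C9 and S8 with C5, the atoms of the two new bonds. 50% into the stretch of the path in which the bonds change, the electronic energy at B3LYP-D3(BJ)/def2-SVP in the gas phase stands at 13.6 kcal/mol above the complex of the two partners; C2-C9 is 2.20 Å long (bond order 0.36), S8-C5 is 2.50 Å long (0.45).

Keep a finger on each of those two pairs of atoms and walk on along the path. 99% into that stretch the energy stands at -17.7 kcal/mol; C2-C9 is 1.63 Å long (bond order 0.88), S8-C5 is 2.02 Å long (0.89).

The point at 99% of that stretch is not the path's end: its energy stands 11.4 kcal/mol above the minimum at the product end of the path. The calculation gives a reaction energy of -29.1 kcal/mol in electronic energy between the minima at the two ends of the path at B3LYP-D3(BJ)/def2-SVP in the gas phase. B3LYP-D3(BJ)/def2-SVP puts this step's reaction energy too high: on the same geometries ωB97M-V/def2-TZVP gives -40.9 kcal/mol.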